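How high is the barrier in this step of our coupling? Here is the step, with the start on one side of the arrows and the end on the other: `[Pd+:3]([c:2]1sc2n(c(c(-c3ccccn3)n2)/C=N/N/C(N)=N/[H])c1)(<-[P:6](c1ccccc1)(c1ccccc1)c1ccccc1)<-[OH:5][B-:4](O)(O)[c:1]1cccs1>>[Pd:3](<-[P:6](c1ccccc1)(c1ccccc1)c1ccccc1)([c:2]1cn2c(/C=N/N/C(N)=N/[H])c(-c3ccccn3)nc2s1)([c:1]1cccs1)<-[OH:5][B:4](O)O`

The change drawn is a transmetalation from boron to palladium. The numbers in this note all come from one calculation. The source of energies and coordinates is OrbMol v2, a neural network potential. Now for the drawing. At the start, Pd3 carries C2 of a fused pair of rings containing sulfur, and those rings also hold a pyridine ring and a hydrazone chain ending in a guanidine-like group. Pd3 also holds P6 and O5, and the arrows mark both of these atoms as giving their electrons to the metal. O5 is a hydroxyl oxygen on B4, which carries two further hydroxyl groups and a thiophene ring attached through C1. That thiophene ring is the group that moves. The start drawing puts a positive charge on Pd3 and a negative charge on B4, and the end drawing has neither charge. Pd3-C1 forms and C1-B4 breaks. The phosphine is triphenylphosphine, bound through P6. In the end drawing, O5 still sits on B4 and still has its arrow to Pd3.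

Where does C1 sit before the transfer? The drawing leaves it out, but C1 bridges B4 and Pd3 from the start. How are the groups arranged around Pd3 along the way? At the transition state C1 stands opposite P6, and O5 opposite C2. The angle C2-Pd3-O5 is 174° in the first minimum, 172° at the saddle and 179° in the second minimum. How far along is the transfer at the saddle point? Pd3-C1 goes from 2.29 Å in the first minimum to 2.10 Å in the transition state and to 2.03 Å in the second minimum. In the first minimum C1-B4 is 1.67 Å, at the transition state 2.00 Å. What happens to the other bonds around the metal and boron? In the first minimum Pd3-O5 is 2.12 Å, at the transition state 2.13 Å. In the first minimum Pd3-P6 is 2.26 Å, at the transition state 2.32 Å, in the second minimum 2.36 Å. B4-O5 is 1.55 Å in the first minimum, 1.48 Å in the transition state and 1.40 Å in the second minimum.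

The potential mimics ωB97M-V/def2-TZVPD. Now back to the question we began with. Counting starts at the first minimum, in gas-phase electronic energy. The step has a 6.5 kcal/mol barrier. The path started from one initial conformer. The second minimum sits 9.5 kcal/mol below the first. From there, the step faces a return barrier of 16.0 kcal/mol. This note covers one step alone. Only this one step of the cycle was calculated.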